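Notes to self on this azide step. The forecaster saw the structures, the bonds that change, the level of theory and the medium, and it saw no number from the calculation. So the place to begin is the drawing: `N#CC[N:1]=[N+:6]=[N-:3].COC(OC)/[CH:5]=[CH:4]/C>>COC(OC)[C@H:5]1[N:3]=[N:6][N:1](CC#N)[C@@H:4]1C`.

The step drawn here, read from left to right, is a 1,3-dipolar cycloaddition of an azide to an alkene. Partner A is `N#CC[N:1]=[N+:6]=[N-:3]`, which bears N1, N3 and N6, and partner B is `C/[CH:4]=[CH:5]/C(OC)OC`, which bears C4 and C5. Reading the labels: N1 carries the cyanomethyl group, N3 is the terminal nitrogen and N6 sits between them. C4 bears the methyl group and C5 bears the dimethoxymethyl group. N1-C4 and N3-C5 form, and they close a ring of five atoms in the product, made up of N1, N6, N3, C5 and C4. C4-C5 drops to a single bond, and so does N1-N6.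

Now the forecaster's line of thought. It judged that neither end of the alkene would push or pull strongly. The forecaster reasoned that the alkene would have to twist out of planarity and that the azide would have to bend. It argued that assembling two partners would also carry an entropic penalty. The forecaster expected these costs to show up in the barrier. For the geometry, N3-C5 was expected to be the shorter forming bond because the forecaster mistook the terminal N3 for the more nucleophilic end of the azide, which is in fact the substituted N1. The forecaster reasoned that N1-C4 should stay longer because the substituted N1 should, on that mistaken premise, be less reactive and the methyl group on C4 should add resistance. The forecaster concluded that both forming bonds should remain beyond their final lengths and that the transition state should sit in the middle of the path.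

On to the calculation, beginning with the overall shape. The path has a single stage. Its saddle point carries a single imaginary frequency of 349i cm-1. One convention to keep in mind from here on: unless something else is named, an energy here is a free energy (low modes after Grimme, 1 M) at ωB97X-D/def2-TZVP on geometries from B3LYP-D3(BJ)/def2-SVP in the gas phase and a barrier is counted from the complex of the two partners. The climb to that saddle point is a barrier that comes to 25.6 kcal/mol in free energy (low modes after Grimme, 1 M) above the complex of the two partners at ωB97X-D/def2-TZVP//B3LYP-D3(BJ)/def2-SVP in the gas phase. The blind forecast of 27.0 kcal/mol for the barrier in free energy (low modes after Grimme, 1 M) above the complex of the two partners at ωB97X-D/def2-TZVP//B3LYP-D3(BJ)/def2-SVP in the gas phase turned out 1.4 kcal/mol too high, which counts as a hit. For the step as a whole, the calculation arrives at a reaction energy that comes to -20.6 kcal/mol in free energy (low modes after Grimme, 1 M) between the minima at the two ends of the path at ωB97X-D/def2-TZVP//B3LYP-D3(BJ)/def2-SVP in the gas phase.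

Next, the geometry of the saddle point, one forming bond at a time. The optimised structure has an N1-C4 distance of 2.21 Å at the transition state. The forecast of 2.30 Å for N1-C4 turned out 0.09 Å too long, which counts as a hit. The partner bond on the other side of the ring comes with an N3-C5 distance of 2.15 Å. The forecast of 2.15 Å for N3-C5 turned out exactly right, which counts as a hit. The closed ring then has an N1-C4 distance of 1.47 Å at the product end of the path and an N3-C5 distance of 1.49 Å.

Now the electrons, with one definition noted: the charges are IAO charges and the bond orders are of Wiberg's kind, in the IAO basis, at B3LYP-D3(BJ)/def2-SVP. On the frontier orbitals, the gap from the HOMO of partner B to the LUMO of partner A at B3LYP-D3(BJ)/def2-SVP, 5.3 eV, is smaller than the gap from the HOMO of partner A to the LUMO of partner B at B3LYP-D3(BJ)/def2-SVP, 8.2 eV. Charge moves between the two molecules as well: partner B has given up 0.10 e of charge at the transition state, and partner A has taken up 0.10 e of charge at the transition state.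

Last question: where on the path does the saddle point sit? The computed structure has N1-C4 with a bond order of 0.28 at the transition state and N3-C5 with a bond order of 0.34. The bonds already present in the partners show N1-N6 with a bond order of 1.40, C4-C5 with a bond order of 1.53 and N6-N3 with a bond order of 2.11. N1-C4 has covered 30% of the way to its product bond order, and N3-C5 has covered 35% of the way to its product bond order. On average the two forming bonds stand at 33% of their change in bond order. The blind forecast that the transition state would be central does not hold: the transition state is early.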